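Which bonds have to be made and broken, and between which labelled atoms, in `C[C:3]#[N+:2][C-:1](Cl)[CH:7]=[CH2:6]>>C[C:3]1=[N:2][C:1](Cl)=[CH:7][CH2:6]1`?

The step drawn here, read from left to right, is a 1,5-electrocyclisation of a C-vinyl nitrile ylide.

What stands on the left? The reactant is the open-chain ylide `[CH2:6]=[CH:7][C-:1](Cl)[N+:2]#[C:3]C`. C3 carries a methyl group and is triple-bonded to N2, which bears a formal positive charge. C1, bonded to N2, bears a formal negative charge, a chlorine atom and a vinyl group made up of C7 and C6, with a methylene end at C6.

What stands on the right? The product `C[C:3]1=[N:2][C:1](Cl)=[CH:7][CH2:6]1` is a neutral five-membered ring of C1, N2, C3, C6 and C7.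

Which bond is new? C3-C6 forms and closes the ring. No pair of bonded atoms comes apart.

What happens to the multiple bonds? C7-C6 drops to a single bond, and C1-C7 rises to a double bond. The carbon-nitrogen triple bond of the reactant stands as a double bond on the product side.

Reaction energies are differences between the reactant and the product, each at its lowest located minimum; all energies are electronic energies in the gas phase; both levels are run on one set of geometries, from B3LYP-D3(BJ)/def2-SVP. This step's reaction energy is -41.9 kcal/mol at B3LYP-D3(BJ)/def2-SVP and -52.0 kcal/mol at ωB97M-V/def2-TZVP; that is a shift of -10.1 kcal/mol. Among the 99 steps counted for this class, the same change of level shifts the reaction energy by -8.9 kcal/mol in the median, by -9.8 kcal/mol to -7.5 kcal/mol in eight of ten; this step, one of those counted, lies under that span. Given a further step of the class, the reaction energy at ωB97M-V/def2-TZVP is estimated as the one at B3LYP-D3(BJ)/def2-SVP less 8.9 kcal/mol, give or take 1.4 kcal/mol, that span's farthest reach from its median; the margin is on the shift between the two levels alone, not on how accurate either level is. This step by the rule: -41.9 kcal/mol less 8.9 kcal/mol comes to -50.8 kcal/mol, against -52.0 kcal/mol at ωB97M-V/def2-TZVP; the two values lie 1.2 kcal/mol apart, inside the margin; a step beyond the span's end nearer the median can still lie inside the margin, which is the span's longer side.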